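Let us begin at the reactant end of the path, before any bond has started to change. What lies there? Two separate molecules, and you can read everything about them from the drawing. Written out with its labels, the step is `[Cl:8][C:4][Cl:9].CCCC(C)(C)[C:1]#[CH:5]>>CCCC(C)(C)[C:1]1=[CH:5][C@@:4]1([Cl:8])[Cl:9]`. The step drawn here, read from left to right, is an addition of a singlet carbene to an alkyne (a cyclopropene forms).

Take the carbene, `[Cl:8][C:4][Cl:9]`. It is one carbon, C4, carrying two chlorines, Cl8 and Cl9, and nothing else: two bonds at that carbon, and no hydrogen on it. The alkyne is `CCCC(C)(C)[C:1]#[CH:5]`. Its reacting part is the carbon-carbon triple bond between C1 and C5.

What sits at those two atoms? C5 is the end of the chain and bears one hydrogen. C1 bears a quaternary carbon, and that carbon carries two methyl groups and a propyl chain. Beyond that carbon the alkyne holds only saturated carbons and their hydrogens, and the two chlorines on C4 are the only atoms of the pair that are neither carbon nor hydrogen.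

Now read across to the product, `CCCC(C)(C)[C:1]1=[CH:5][C@@:4]1([Cl:8])[Cl:9]`. Which bonds are new? Two of them: C4-C5 forms, and C4-C1 forms. Both new bonds end on the same carbon, C4, which now has four neighbours: Cl8, Cl9, C1 and C5. The bond C5-C1, drawn triple on the left, is drawn double on the right. No atom leaves, and every atom of the two partners stands in the one product.

Count the neighbours once more, atom by atom. On the left, C1 has C5 and the quaternary carbon; on the right, it has those two and C4. On the left, C5 has C1 and its hydrogen; on the right, it has those two and C4. The carbons C1, C5 and C4 make up a ring of three atoms. In the product, the quaternary carbon with its methyl groups and propyl chain stays on C1, the hydrogen stays on C5, and both chlorines stay on C4. The two ends of the alkyne are unlike as drawn, so C4-C5 and C4-C1 are two different bonds, each with its own label.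

At B3LYP-D3(BJ)/def2-SVP in the gas phase: electronic energies, counted from the complex of the two partners; a bond's progress is the share made of its change in Wiberg bond order between the path's two ends. The barrier comes to 2.9 kcal/mol, the reaction energy to -69.2 kcal/mol. At the saddle point C4-C5 measures 2.56 Å (bond order 0.26) and C4-C1 measures 2.19 Å (bond order 0.26). 24%: so far, on the mean, the two forming bonds have come at the saddle point; over 207 steps of the class, computed alike, the median is 27%, and the middle eight tenths run from 20% to 36%: this step lies inside that span. These steps split at their median reaction energy, -55.8 kcal/mol: the more downhill half has its saddle points at a median of 25%, the other half at 32%: in this class the bonds have come less far at the saddle points of the more downhill steps; this step is of the more downhill half. Beside two other classes computed alike, from the most downhill on, each with its median reaction energy and the median of how far the bonds have come at its saddle points: this step's class, 207 steps: -55.8 kcal/mol, 27%; a 1,4-shift of a hydrogen from the syn alkyl group of a carbonyl oxide to its end oxygen, 54 steps: -17.3 kcal/mol, 44%; a 1,5-shift of a silyl group between the two oxygens of a silyl enol ether of a 1,3-dicarbonyl compound, 49 steps: +0.7 kcal/mol, 50%. Eight of ten or more of the steps of this step's class keep within 9 points of its median; allow for as much on a next step of the class; less far the more downhill that next step is.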